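Let us begin with what the forecaster can see and what it cannot. It sees the two drawn structures, the list of bonds that change, and the question; it sees nothing that a calculation gives. On the board the reactant is `C/[C:1](=[CH:2]\O)[CH:9](C)[OH:4]` and the product is `C/[C:1]([CH:2](O)[OH:4])=[CH:9]\C`. In the reactant O4 is the oxygen of a hydroxyl group on C9, C9 is bonded to C1, and C1 has a double bond to C2, which bears a hydroxyl group of its own. In the product O4 sits on C2, so that carbon has two hydroxyl groups. Between the two pictures C2-O4 forms and C9-O4 breaks. C1-C2 drops to a single bond, and C9-C1 rises to a double bond. The reacting atoms C1, C2, O4 and C9 form a ring of four atoms at the saddle point.

Now the reasoning from the structures alone. The forecaster pictured O4 bridging C2 and C9 in a small ring with C1. It reasoned that the lone pairs on the oxygen would overlap poorly with the three-carbon unit. The hydroxyl group on C2 and the methyl group on C9 were thought to help the two termini only a little. The forecaster concluded that the barrier should be high. The forecaster judged the two sides to be close in stability, so it expected bond making and bond breaking to be balanced at a central transition state. Both partial carbon-oxygen bonds were expected to be long. The forecaster reasoned that the secondary carbon would keep its oxygen somewhat more firmly, so the breaking bond should be the shorter of the two by a small margin.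

We turn to the geometry of the saddle point. There the calculation gives C2-O4 at 2.30 Å and C9-O4 at 2.29 Å at the transition state. To say how much bonding is left at such distances we need a convention: the bond orders are of Wiberg's kind, in the IAO basis and the charges are IAO charges, at B3LYP-D3(BJ)/def2-SVP on the data set's geometries. With it the calculation gives a bond order of 0.31 for C2-O4 at the transition state and a bond order of 0.33 for C9-O4. In the carbon frame we find a bond order of 1.35 for C1-C2 and a bond order of 1.47 for C9-C1. On how far each carbon-oxygen bond has come: C2-O4 has made 30% of its change in bond order, and C9-O4 has made 66% of its change in bond order. Although the two partial bonds are about equally weak, this measure puts bond breaking ahead of bond making, where the forecaster had expected a balance. For the pair as a whole, on average the two forming and breaking bonds stand at 48% of their change in bond order. The oxygen in the bridge appears as O4 with a charge of -0.80 e, between C2 with a charge of 0.20 e and C9 with a charge of 0.03 e.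

Now we ask how high this saddle point stands, and for that we fix the terms: energies are given in electronic energy at B3LYP-D3/TZVP in the gas phase, unless something else is named, and a barrier is counted from the reactant as the data set optimised it on its own. Bond orders and charges are ours, at B3LYP-D3(BJ)/def2-SVP on the geometries of the RGD1 data set; the energies are that set's own, at B3LYP-D3/TZVP; the set assigned the saddle point to this reaction with a trained classifier, and it reports no path followed from it at a DFT level. For the forward direction the calculation gives a barrier in electronic energy at B3LYP-D3/TZVP in the gas phase (above the reactant as the data set optimised it on its own) that comes to 52.9 kcal/mol. Between the two sides it gives a -5.3 kcal/mol reaction energy in electronic energy at B3LYP-D3/TZVP in the gas phase (between the molecules of the two sides, each as the data set optimised it on its own). At this level the calculation puts the product lower than the forecaster expected in judging the two sides close in stability. For the way back it gives a reverse barrier in electronic energy at B3LYP-D3/TZVP in the gas phase (above the product as the data set optimised it on its own) that comes to 58.2 kcal/mol.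

That leaves the verdicts, item by item. On the barrier: the blind forecast of 48.0 kcal/mol for the barrier in electronic energy at B3LYP-D3/TZVP in the gas phase (above the reactant as the data set optimised it on its own) came out 4.9 kcal/mol too low. On the forming bond: the blind forecast of 2.02 Å for C2-O4 at the transition state came out 0.28 Å too short. On the breaking bond: the forecast of 1.96 Å for C9-O4 came out 0.33 Å too short. On the position of the saddle point: the blind forecast that the transition state would be central holds: this is a central transition state.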